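`CO[C:3](=[O:2])[N-:4][N+:1]#[C:6]c1ncco1>>CO[c:3]1[o:2][c:6](-c2ncco2)[n:1][n:4]1`

`CO[C:3](=[O:2])[N-:4][N+:1]#[C:6]c1ccc(C(F)(F)F)cc1>>CO[c:3]1[o:2][c:6](-c2ccc(C(F)(F)F)cc2)[n:1][n:4]1`

One class holds both reactions shown: taken from left to right as drawn, either one is a ring closure of an N-acyl nitrile imine to a 1,3,4-oxadiazole.

The oxazol-2-yl member and the 4-(trifluoromethyl)phenyl member share one reacting chain, O2, C3, N4, N1 and C6, and the methoxy group on C3. On the left-hand side of each reaction this chain is open: C3 carries O2 as a carbonyl oxygen and is joined to N4, which bears a formal negative charge; N4 is joined to N1, which bears a formal positive charge; and N1 is triply bonded to C6. The right-hand side of each reaction is a neutral five-membered ring holding one oxygen, two carbons and two adjacent nitrogens. The new bond on the right-hand side is C6-O2, and it closes that ring. No bond is gone outright. C3-O2 drops to a single bond, N4-C3 rises to a double bond, and C6-N1, triple on the left, is a double bond on the right in a drawing with localised bonds; both formal charges are gone. The one changed group is the substituent on C6. C6 is itself an atom whose bonds change. In the oxazol-2-yl member the group is an oxazole ring bound to C6 through the carbon between its oxygen and nitrogen. In the 4-(trifluoromethyl)phenyl member it is a benzene ring bound to C6 directly, with the trifluoromethyl group further off, on the ring carbon opposite that link.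

Two reaction energies within 1.0 kcal/mol of each other are too close to call; otherwise the more negative one is named as the lower; structures are not part of the comparison: reactants and products are those optimised at B3LYP-D3(BJ)/def2-SVP for both levels; right-hand side less left-hand side, taken between the reactant and the product, each at its lowest located minimum: that is either member's reaction energy; the four reaction energies are electronic energies, computed for the gas phase.

At M06-2X/def2-TZVP the oxazol-2-yl member shows a reaction energy of -30.2 kcal/mol, the 4-(trifluoromethyl)phenyl member one of -31.5 kcal/mol; the difference comes to 1.3 kcal/mol, and the lower value belongs to the 4-(trifluoromethyl)phenyl member.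

The reaction energies at ωB97M-V/def2-TZVP are -33.1 kcal/mol (the oxazol-2-yl member) and -34.9 kcal/mol (the 4-(trifluoromethyl)phenyl member): the 4-(trifluoromethyl)phenyl member is lower in reaction energy by 1.8 kcal/mol.

The difference, the 4-(trifluoromethyl)phenyl member's reaction energy less the oxazol-2-yl member's, is what a formal exchange would cost or give: the 4-(trifluoromethyl)phenyl member's reaction forwards together with the oxazol-2-yl member's backwards.

From M06-2X/def2-TZVP to ωB97M-V/def2-TZVP, -2.9 kcal/mol is the shift of the oxazol-2-yl member's reaction energy and -3.4 kcal/mol that of the 4-(trifluoromethyl)phenyl member's; the difference reads -1.3 kcal/mol at M06-2X/def2-TZVP and -1.8 kcal/mol at ωB97M-V/def2-TZVP and so changes by 0.5 kcal/mol.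

The count for this class covers 56 pairs built from 53 reactions: signs aside, the median is 3.4 kcal/mol for a reaction energy's shift and 0.1 kcal/mol for a difference's change, and 0.3 kcal/mol bounds the change in eight pairs out of ten; a lower member can be named at M06-2X/def2-TZVP in 33 pairs: at ωB97M-V/def2-TZVP the same member is lower in 33, the other in none, and the call is too close in none; this pair was itself counted.

For one more pair from the class, carry the difference at M06-2X/def2-TZVP over unchanged; eight times out of ten the difference at ωB97M-V/def2-TZVP lies within 0.3 kcal/mol of that; the ranking is kept in 33 of 33 ranked pairs; for a single reaction energy the median shift is 3.4 kcal/mol, two times the difference's 0.1 kcal/mol or more; whether either level is right in itself, these counts do not say.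

This pair: a change of 0.5 kcal/mol in the difference, outside the 0.3 kcal/mol that covers eight pairs in ten; and the 4-(trifluoromethyl)phenyl member keeps the lower reaction energy from M06-2X/def2-TZVP to ωB97M-V/def2-TZVP.

How often such an estimate holds was counted on some computed cases of the class; for further cases it may hold less often.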